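`C[C:9](=[CH2:2])[C:7](F)=[CH2:6].CC/[CH:1]=[N:3]/C`

The one change is the group on C1: ethyl in one reaction, 4-pyridyl in the other. Nothing else differs. Both reactions take the same diene, `[CH2:2]=[C:9](C)[C:7](=[CH2:6])F`, with fluorine on C7 and a methyl group on C9. The partner is an imine with a methyl group on N3: `CC/C=N/C` for the ethyl member, `C/N=C/c1ccncc1` for the 4-pyridyl member. With labels on the reacting atoms, the ethyl reaction runs `C[C:9](=[CH2:2])[C:7](F)=[CH2:6].CC/[CH:1]=[N:3]/C>>CC[C@H:1]1[CH2:6][C:7](F)=[C:9](C)[CH2:2][N:3]1C`.

Reading the drawing, C6-C1 forms and C2-N3 forms in the same step, and a ring of six atoms closes. C1-N3 drops to a single bond, as do C6-C7 and C9-C2, and C7-C9 rises to a double bond. The group stands directly on C1, an atom that gains a bond.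

What does the swap do to the barrier? At the transition state, what happens to C6-C1, the bond at the carbon that carries the group? Does anything reach across to C2-N3, at the far end of the ring?

A word on the energies before any number: unless the sentence names something else, read every energy as electronic energy at ωB97M-V/def2-TZVP on geometries from B3LYP-D3(BJ)/def2-SVP in the gas phase and every barrier as measured from the separated molecules. Now the swap itself: going from the ethyl member to the 4-pyridyl member lowers the barrier in electronic energy above the separated molecules at ωB97M-V/def2-TZVP//B3LYP-D3(BJ)/def2-SVP in the gas phase by 2.5 kcal/mol, from 27.3 kcal/mol to 24.8 kcal/mol.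

Next, the transition states, one bond at a time. Start at C1, where the group sits, with C6-C1. C6-C1 at the transition state of the 4-pyridyl member, 2.27 Å, is longer than that bond at the transition state of the ethyl member, 2.19 Å. Then the other end of the new ring, with C2-N3 between the nitrogen and the methylene end of the diene. C2-N3 at the transition state of the ethyl member, 2.07 Å, is longer than that bond at the transition state of the 4-pyridyl member, 1.98 Å.

For how far each bond has come, bond orders are the tool, and the bond orders are of Wiberg's kind, in the IAO basis, at B3LYP-D3(BJ)/def2-SVP. How far have the two forming bonds got in each member? The mean share of their change in bond order that the two forming bonds have made at the transition state of the ethyl member, 40%, and that at the transition state of the 4-pyridyl member, 41%, are about the same. Set the two bonds of the ethyl member side by side: at the transition state of the ethyl member, C2-N3 and C6-C1 are about equally far along. How evenly do the bonds change? The synchronicity at the transition state of the ethyl member, 0.98, is larger than that at the transition state of the 4-pyridyl member, 0.84. And the place of the saddle point along the path? The transition state is central in both members.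

Where does the step end? The reaction energy in electronic energy between the separate, relaxed molecules of the two sides at ωB97M-V/def2-TZVP//B3LYP-D3(BJ)/def2-SVP in the gas phase for the ethyl member, -33.1 kcal/mol, and that for the 4-pyridyl member, -32.1 kcal/mol, are about the same.

One more view of the barriers, from the level of the geometries: the barrier in electronic energy above the separated molecules at B3LYP-D3(BJ)/def2-SVP in the gas phase for the 4-pyridyl member, 17.9 kcal/mol, is lower than that for the ethyl member, 20.8 kcal/mol.

Which distance at the transition state goes along with the barrier in this pair?

In this pair the lower barrier in electronic energy above the separated molecules at ωB97M-V/def2-TZVP//B3LYP-D3(BJ)/def2-SVP in the gas phase goes with the shorter C2-N3 distance at the transition state.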